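`C[C:5]([C:3](N)=[O:4])=[C:7](C)C`

Ring of atoms to track: C3, O4, C7 and C5, the four reacting atoms at the saddle point of this step: `C[C:5]([C:3](N)=[O:4])=[C:7](C)C>>C[C:5]1=[C:3](N)[O:4][C:7]1(C)C`. In this step a carbon-oxygen bond forms, a carbon-carbon single bond becomes a double bond, a carbon-carbon double bond becomes a single bond and a carbon-oxygen double bond becomes a single bond; the steps of its class, steps that start from one molecule, taken from a public data set and computed anew, all share this pattern of bonds between the same elements. In the steps of one class the same bonds change and the same ones share an atom; the members have at most 8 non-hydrogen atoms.

Note to self on the start: the reactant `C[C:7](C)=[C:5](C)[C:3](N)=[O:4]` is one open-chain molecule, an unsaturated primary amide. C3 is the amide carbon, and it bears the amino group. C5 bears one methyl group, C7 bears two. The reacting atoms run as a chain, O4, C3, C5, C7. Double bonds stand at C3-O4 and C5-C7, with the single bond C3-C5 between them. O4 and C7 are the two ends of that chain, with no bond between them in the reactant.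

Now the changes, bond by bond. C7-O4 forms, and this closes the ring. C5-C7 drops to a single bond. C3-C5 rises to a double bond. C3-O4 drops to a single bond. The product `C[C:5]1=[C:3](N)[O:4][C:7]1(C)C` has a new four-membered ring with one oxygen in it: O4 now bears two single bonds, to C3 and C7, and the amino group stands on a ring double bond at C3.

Both barriers count from the minimum at the reactant end of the path, at B3LYP-D3(BJ)/def2-SVP in the gas phase, with geometries and harmonic frequencies of that level; in this class one molecule passes through the saddle point. The zero-point energy is the vibrational energy left at absolute zero; the saddle point's share less the starting point's is added to the electronic barrier. This step's barrier is 52.8 kcal/mol in electronic energy and 51.2 kcal/mol with zero-point energy: a correction of -1.6 kcal/mol. 108 of this class's steps give a median correction of -0.9 kcal/mol; their middle four fifths span -1.6 kcal/mol to -0.3 kcal/mol; the step told here lies at the lower end of that range. A margin of 0.7 kcal/mol around the electronic barrier less 0.9 kcal/mol took in at least four in five of these steps: keep it for a further step. For this step the median correction gives 51.9 kcal/mol, the computed barrier 51.2 kcal/mol: a gap of 0.7 kcal/mol, inside the margin.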